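`CO[C@H:4]1[C:9](=O)[CH:3]=[C:2]1c1ccc(C)cc1>>CO/[CH:4]=[C:2](/c1ccc(C)cc1)[CH:3]=[C:9]=O`

`CO[C@@H:4]1[C:9](=O)[CH:3]=[C:2]1O[Si](C)(C)C>>CO/[CH:4]=[C:2](/O[Si](C)(C)C)[CH:3]=[C:9]=O`

The two reactions shown share their class: either one, taken from left to right as drawn, is an electrocyclic ring opening of a cyclobutenone to a vinylketene.

One group is swapped between the two drawings, the one on C2: the 4-methylphenyl member carries a 4-methylphenyl ring, bonded there through a ring carbon, and the trimethylsiloxy member carries a trimethylsiloxy group, bonded there through its oxygen. In both members the left-hand side is a four-membered ring with a ketone and one ring double bond. Reading round it, C9 is the ketone carbon, C3 bears a hydrogen and is double-bonded to C2, and C4 bears a hydrogen and a methoxy group and closes back to C9. The right-hand side of both is an open chain, with the methoxy group on C4 at one end and a ketene at the other. The C9-C4 bond breaks, and the ring is gone. C3-C2 drops to a single bond. C2-C4 rises to a double bond. C9-C3 rises to a double bond. C3, C9 and the oxygen on C9 now form the ketene. On each side the changed group sits on C2, an atom whose bonds change: C2 is one end of both C3-C2 and C2-C4. It also stands next to C4, one end of the broken bond.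

Neither the kind of energy nor the level changes: each number is an electronic reaction energy at B3LYP-D3(BJ)/def2-SVP; the four numbers rest on the structures optimised in the gas phase; both reaction energies are defined alike: the difference between the reactant and the product, each at its lowest located minimum, with the left-hand side subtracted; lower means more negative or less positive, and a lower member is named only where the two differ by more than 1.0 kcal/mol.

The 4-methylphenyl member has a reaction energy of -2.6 kcal/mol in the gas phase, the trimethylsiloxy member one of 3.7 kcal/mol: the 4-methylphenyl member is lower in reaction energy by 6.3 kcal/mol.

In a conductor-like polarizable continuum model of toluene the 4-methylphenyl member shows a reaction energy of -1.6 kcal/mol, the trimethylsiloxy member one of 4.7 kcal/mol; the difference comes to 6.3 kcal/mol, and the lower value belongs to the 4-methylphenyl member.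

Subtracting the 4-methylphenyl member's reaction energy from the trimethylsiloxy member's gives the energy of a formal exchange: the trimethylsiloxy member's reaction forwards, the 4-methylphenyl member's backwards.

Putting the conductor-like model of toluene in place of the gas phase shifts the 4-methylphenyl member's reaction energy by +1.0 kcal/mol and the trimethylsiloxy member's by +1.0 kcal/mol; the difference is +6.3 kcal/mol both times: unchanged to the tenth.

From 256 reactions of this class 275 pairs were formed and counted: a reaction energy shifts by 1.0 kcal/mol in the median, a difference by 0.3 kcal/mol (sizes only); eight in ten differences change by 0.5 kcal/mol at most; a lower member can be named in the gas phase in 198 pairs: in the conductor-like model of toluene the same member is lower in 188, the other in none, and the call is too close in 10; this pair is part of that count.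

For one more pair from the class, the difference in the gas phase is kept as the estimate in the conductor-like model of toluene, with 0.5 kcal/mol either way covering eight cases out of ten; of the 198 ranked pairs the ranking survives in 188; single reaction energies are shifted at least twice as much, 1.0 kcal/mol against 0.3 kcal/mol in the median; agreement between the two settings is counted; the accuracy of the continuum model is a separate matter.

In this pair the difference is the same to the tenth at both settings, within the rule's 0.5 kcal/mol; the 4-methylphenyl member stays the lower member, in the gas phase and in the conductor-like model of toluene.

How often such an estimate holds was counted on some computed cases of the class; for further cases it may hold less often.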